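`C[C:9]1=[CH:7][S:2][C@H:4]1C(=O)C(F)(F)F>>C/[C:9]([CH:7]=[S:2])=[CH:4]\C(=O)C(F)(F)F`

`CC(C)O[C@@H:4]1[C:9](C)=[CH:7][S:2]1>>CC(C)O/[CH:4]=[C:9](\C)[CH:7]=[S:2]`

Each of the two reactions drawn here, read from left to right, is a four-electron ring opening of a 2H-thiete.

The single change between the two structures is the group on C4: a trifluoroacetyl group, bonded through its carbonyl carbon, in the trifluoroacetyl member, and an isopropoxy group, bonded through its oxygen, in the isopropoxy member. Each reactant is a four-membered ring of S2, C4, C9 and C7, with a double bond between C7 and C9. C9 bears a methyl group, C7 a hydrogen, and C4 a hydrogen beside the changed group. In both reactions S2-C4 breaks, and no bond forms between atoms that were unbonded. S2-C7 rises to a double bond, C9-C4 rises to a double bond, and C7-C9 drops to a single bond. The changed group therefore sits directly on a reacting atom, one end of the breaking bond. Each product is an open-chain thioaldehyde with sulfur at its terminus. Across the double bond between C9 and C4, the changed group stands cis to the methyl group on C9.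

Electronic energy and the level B3LYP-D3(BJ)/def2-SVP apply to every barrier here; the geometries come from the gas phase for both media; gaps of 1.0 kcal/mol or less are left uncalled; for either member a barrier is the height above the reactant at its lowest located minimum.

The trifluoroacetyl member comes to a barrier of 24.2 kcal/mol in the gas phase, the isopropoxy member to one of 8.8 kcal/mol: the two lie 15.4 kcal/mol apart, and the isopropoxy member has the lower barrier.

In a conductor-like polarizable continuum model of toluene one finds a barrier of 24.3 kcal/mol for the trifluoroacetyl member and of 7.6 kcal/mol for the isopropoxy member: the isopropoxy member has the lower barrier, by 16.7 kcal/mol.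

Between the gas phase and the conductor-like model of toluene the two barriers move by +0.1 kcal/mol (the trifluoroacetyl member) and -1.2 kcal/mol (the isopropoxy member); the gap, the isopropoxy member's barrier less the trifluoroacetyl member's, goes from -15.4 kcal/mol to -16.7 kcal/mol: a move of 1.3 kcal/mol.

For the 114 pairs counted in this class, which 91 reactions make up, a gap moves by 0.2 kcal/mol in the median where a barrier moves by 0.6 kcal/mol (sizes alone), and by 0.5 kcal/mol or less in eight pairs of ten; where the gap is called in the gas phase, in 72 pairs, the order holds in the conductor-like model of toluene in 69, turns in none and is too close to call in 3; this pair is one of those counted.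

For a further pair of this class, what the gap is in the gas phase serves as the estimate in the conductor-like model of toluene, and eight of ten stay within 0.5 kcal/mol of that; the barriers themselves move at least twice as far: 0.6 kcal/mol in the median against 0.2 kcal/mol; these numbers leave aside how near the continuum model comes to the truth.

The gap of this pair moves by 1.3 kcal/mol, which lies beyond the 0.5 kcal/mol that covers eight cases of ten; the isopropoxy member has the lower barrier in the gas phase and in the conductor-like model of toluene alike: the order holds.

How often such an estimate holds was counted on some computed cases of the class; for further cases it may hold less often.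

On the same geometries the more reliable ωB97M-V/def2-TZVP gives gas-phase barriers of 31.6 kcal/mol for the trifluoroacetyl member and 14.4 kcal/mol for the isopropoxy member.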